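A: The forecaster saw the structures, the bonds that change and what was asked; it saw no number of the calculation. The reaction as drawn is `c1cccc(c1)/C=C/[C@@H]1[C@H]([N:4](Cc2cn(-c3ccnc4cc(ccc34)Cl)nn2)CCC[CH2:5][Br:9])C(=O)N1c1ccc(cc1)F>>c1cc(ccc1N1C([C@@H]([N+:4]2(CCC[CH2:5]2)Cc2nnn(c2)-c2c3ccc(cc3ncc2)Cl)[C@H]1/C=C/c1ccccc1)=O)F.[Br-:9]`.

B: What can be read straight off that?

A: The drawing shows a displacement of bromide by an amine of the same chain, which closes a ring. N4 carries a chain of four carbons that ends in C5, and C5 carries Br9. N4-C5 forms and C5-Br9 breaks. The product holds a five-membered ring with a positive nitrogen, beside a bromide anion.

B: What did the forecaster make of the charges?

A: The forecaster reasoned that a neutral molecule turning into an ion pair in the gas phase would get no outside help with its developing charges. It expected a strongly polarised transition state, with C5-Br9 well stretched and the new bond substantially formed.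

B: What should push the barrier up?

A: The forecaster judged N4 a poor nucleophile whose two substituents would draw electron density away. It argued that forming a quaternary centre would add further cost. It also reasoned that the tether should bend the attack somewhat from a straight line.

B: And what should pull it down?

A: The forecaster reasoned that C5, a primary carbon, should be open to attack and that bromide should be a good leaving group. It thought the closure would cost little translational entropy, and that the large framework would help to absorb charge. The forecaster concluded with one figure for the barrier and one length for each changing bond.

B: Then to the calculation. What stands behind its numbers?

A: The origin of both geometries and energies is the neural network potential OrbMol v2. Counting starts at the minimum at the start of the path, in gas-phase free energy (298 K and 1 atm, low modes after Grimme).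

B: Energies first, then. What does the ring closure cost overall?

A: The ring closure carries an 8.7 kcal/mol reaction energy, between the minima at either end, with the products together as an ion pair.

B: And how high is the step itself?

A: The computation finds a 24.3 kcal/mol barrier. The blind forecast of 24.0 kcal/mol for the barrier lay 0.3 kcal/mol too low. The path was followed from one initial conformer.

B: What do the two bonds look like at the saddle point?

A: Wiberg bond orders are those of GFN2-xTB. The saddle point shows a bond order of 0.31 for N4-C5 at the saddle point and a bond order of 0.55 for C5-Br9.

B: Now the lengths, beginning with the bond that breaks.

A: The reactant has C5-Br9 of length 1.96 Å at the start of the path. The computed saddle point has C5-Br9 at 2.52 Å in the transition state. The forecast of 2.60 Å for C5-Br9 proved 0.08 Å too long.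

B: And the bond that forms?

A: The product has N4-C5 of length 1.53 Å at the product end. In the optimised transition state one finds an N4-C5 separation of 2.07 Å in the transition structure. The forecast of 2.05 Å for N4-C5 was 0.02 Å too short. The potential stands in for ωB97M-V in def2-TZVPD. The uphill reaction energy belongs to the gas phase. A polar solvent stabilises the ammonium and bromide ions, and there such a ring closure runs downhill.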